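`[CH:7]#[N+:8][NH-:9].CN(C)C(=O)[C:6](C)=[CH2:1]`

Two bonds have to be made in this cycloaddition, C7-C6 and N9-C1, and none of the bonds drawn in the starting materials is broken outright. The three-atom partner is `[CH:7]#[N+:8][NH-:9]`, a chain of C7, N8 and N9 with a formal positive charge on N8 and a formal negative charge on N9. The other partner is `CN(C)C(=O)[C:6](C)=[CH2:1]`, in which the methylene carbon C1 is doubly bonded to C6, and C6 carries both a methyl group and the dimethylamide group. The product `CN(C)C(=O)[C@:6]1(C)[CH:7]=[N:8][NH:9][CH2:1]1` is a ring of five atoms in which C6 has become a quaternary centre.

Reading the drawn structures further, C6-C1 drops to a single bond. The triple bond drawn at C7-N8 drops to a double bond. The reacting atoms C1, C6, C7, N8 and N9 form a ring of five atoms at the transition state, and the arrangement of the amide carbonyl group relative to the reacting C6-C1 double bond is the s-trans one.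

The structures alone leave several matters open. Where on the path does the transition state lie? How long are the two new bonds there, and how high is the energy? Which of the two new bonds has come further at that point? Does the whole change take place in one stage or in several?

Two conventions come before any value. On the side of bonding, the charges are IAO charges and the bond orders are of Wiberg's kind, in the IAO basis. On the side of energy, what follows is electronic energy at B3LYP-D3(BJ)/def2-SVP in the gas phase wherever nothing else is named, with each barrier counted from the complex of the two partners.

The place to look is the pair of contacts between the ends of the three-atom chain and the two alkene carbons. Following the computed path from the reactant end, at 35% of the stretch of the path in which the bonds change the electronic energy at B3LYP-D3(BJ)/def2-SVP in the gas phase is 13.6 kcal/mol above the complex of the two partners, with C7-C6 at 2.32 Å (bond order 0.24), N9-C1 at 2.40 Å (0.24). This point is the summit of the profile: the transition state lies at 35% of the stretch of the path in which the bonds change. As to its character, judged by how far the bond changes have come, the transition state is early. On the relative progress of the two contacts, C7-C6 and N9-C1 are about equally far along at the transition state.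

The height of the summit is the next matter. The path's own value is a 13.6 kcal/mol barrier in electronic energy above the complex of the two partners at B3LYP-D3(BJ)/def2-SVP in the gas phase. A single-point evaluation on the same geometry yields a 14.8 kcal/mol barrier in electronic energy above the complex of the two partners at ωB97M-V/def2-TZVP//B3LYP-D3(BJ)/def2-SVP in the gas phase.

Beyond the summit the question is how each contact proceeds toward a bond. In the calculation, C7-C6 is half changed at 52% of the stretch of the path in which the bonds change, and N9-C1 is half changed at 54% of that stretch. As for the number of stages, along the path the bonds change in one stage.

What remains is the product end, where the two lengths can be read beside the energy of the closing ring: at 96% of the stretch of the path in which the bonds change the electronic energy at B3LYP-D3(BJ)/def2-SVP in the gas phase is 38.1 kcal/mol below the complex of the two partners, with C7-C6 at 1.60 Å (bond order 0.93), N9-C1 at 1.71 Å (0.89).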